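`[CH:1]#[N+:6][O-:5].CC(C)C(=O)[CH:3]=[CH2:9]`

A single group separates the two reactions: the hydrogen on C1 of `[CH:1]#[N+:6][O-:5]` gives way to bromine in `[O-:5][N+:6]#[C:1]Br`. The partner is the same in both, `[CH2:9]=[CH:3]C(=O)C(C)C`, with its terminal carbon C9 and its inner carbon C3, the one that carries the ketone group. Reading the drawn reaction, two bonds form: C1-C9 and O5-C3. C9-C3 drops to a single bond, and the five atoms C1, N6, O5, C3 and C9 end up in one ring, drawn as `CC(C)C(=O)[C@@H:3]1[CH2:9][CH:1]=[N:6][O:5]1` for the hydrogen member and `CC(C)C(=O)[C@H:3]1[CH2:9][C:1](Br)=[N:6][O:5]1` for the bromo member. In the second product the bromine is still on C1, now a ring carbon joined to N6 by a double bond. The changed group sits directly on an atom that gains a bond, and C1 itself lies two bonds from O5, through N6.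

That placement opens several questions. How high is the barrier with each group on C1? How far has the new bond at C1 come when the transition state is reached, and does the other new bond respond to the change at all? Where does each step end?

On the energies, barriers are counted from the separated molecules; unless something else is named they are given in electronic energy, in the gas phase, at ωB97M-V/def2-TZVP//B3LYP-D3(BJ)/def2-SVP. For the change on C1, the calculation finds that from the hydrogen member to the bromo member the barrier in electronic energy above the separated molecules at ωB97M-V/def2-TZVP//B3LYP-D3(BJ)/def2-SVP in the gas phase goes down by 3.9 kcal/mol, from 9.9 kcal/mol to 6.0 kcal/mol.

Each member has its own transition state to examine, and in each the reacting atoms form a ring of five atoms, with the ketone carbonyl s-cis to the reacting C9-C3 double bond. For what comes now, bond orders are Wiberg bond orders in the IAO basis and charges are IAO charges, at B3LYP-D3(BJ)/def2-SVP. The changed group stands on C1. The bond to look at next is C1-C9, the new bond at that carbon. Side by side, the share of its change in bond order that C1-C9 has made at the transition state of the hydrogen member, 32%, is larger than that at the transition state of the bromo member, 26%. As for the position on the path, the transition state is early in both members.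

Then comes O5-C3, the new bond at the oxygen, along with the charges on the atoms that receive the new bonds. On these points, the two members are about the same in the share of its change in bond order that O5-C3 has made, the charge on C1, the charge on O5, the charge on C9 and the charge on C3, all at the transition state.

Where does each step end? The two products share the same ring and carry different groups on C1. The reaction energy in electronic energy between the separate, relaxed molecules of the two sides at ωB97M-V/def2-TZVP//B3LYP-D3(BJ)/def2-SVP in the gas phase for the hydrogen member, -49.5 kcal/mol, is higher than that for the bromo member, -58.1 kcal/mol.

A final comparison uses the method that produced the geometries: the barrier in electronic energy above the separated molecules at B3LYP-D3(BJ)/def2-SVP in the gas phase for the hydrogen member, 5.0 kcal/mol, is higher than that for the bromo member, 1.2 kcal/mol.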